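`COC(=O)[C:8]1=[C:1](C(=O)N(C)C)[C@@H:6]2O[C@H:2]1[CH:3]=[CH:9]2`

C8 and C1 share a double bond; C8 bears a methyl ester group and C1 a dimethylamide group. C8 is bonded to the bridgehead carbon C2, C1 to the bridgehead carbon C6, and an oxygen atom bridges C2 and C6. C2 and C6 are also joined through C3 and C9, which share the second carbon-carbon double bond of the bicycle. The carbons C1, C8, C2, C3, C9 and C6 make up a six-membered ring, and each bridgehead carries one hydrogen. With these labels the step as drawn reads `COC(=O)[C:8]1=[C:1](C(=O)N(C)C)[C@@H:6]2O[C@H:2]1[CH:3]=[CH:9]2>>COC(=O)[C:8]#[C:1]C(=O)N(C)C.o1[cH:6][cH:9][cH:3][cH:2]1`. As drawn, from left to right, this step is a retro-Diels-Alder loss of an alkyne from a 7-oxanorbornadiene to a furan.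

Two bonds break: C6-C1 breaks, and C2-C8 breaks. C8-C1 becomes the triple bond of the alkyne `COC(=O)C#CC(=O)N(C)C`. In the other fragment C6-C9 rises to a double bond, C3-C2 rises to a double bond, and C9-C3 drops to a single bond. The bridging oxygen stays bonded to C2 and C6, and with C3 and C9 these atoms make up the five-membered ring of the furan `c1ccoc1`.

The saddle point and the minima on both sides were optimised at B3LYP-D3(BJ)/def2-SVP, and every other level named here is a single point on those geometries. How high is the saddle point at each level? How much energy separates the two sides of the step? And by how much does each single point differ from the level of the optimisation?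

For the energies, the level is B3LYP-D3(BJ)/def2-SVP in the gas phase and the energies are given in electronic energy, unless something else is named; a barrier is counted from the reactant at its lowest located minimum. The optimised saddle point has a barrier of 34.1 kcal/mol in electronic energy above the reactant at its lowest located minimum at B3LYP-D3(BJ)/def2-SVP in the gas phase. The first single point on the same structures gives a barrier of 33.2 kcal/mol in electronic energy above the reactant at its lowest located minimum at B3LYP/def2-SVP//B3LYP-D3(BJ)/def2-SVP in the gas phase. Next in the series comes a barrier of 35.9 kcal/mol in electronic energy above the reactant at its lowest located minimum at M06-2X/def2-TZVP//B3LYP-D3(BJ)/def2-SVP in the gas phase. The series closes with a barrier of 40.2 kcal/mol in electronic energy above the reactant at its lowest located minimum at ωB97X-D/6-311+G(d,p)//B3LYP-D3(BJ)/def2-SVP in the gas phase.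

Now the two sides of the step. The separated alkyne and furan, set against the bicycle, give a reaction energy of 22.4 kcal/mol in electronic energy between the separate, relaxed molecules of the two sides at B3LYP-D3(BJ)/def2-SVP in the gas phase. The first single point on these minima yields a reaction energy of 12.1 kcal/mol in electronic energy between the separate, relaxed molecules of the two sides at B3LYP/def2-SVP//B3LYP-D3(BJ)/def2-SVP in the gas phase. The next entry is a reaction energy of 19.5 kcal/mol in electronic energy between the separate, relaxed molecules of the two sides at M06-2X/def2-TZVP//B3LYP-D3(BJ)/def2-SVP in the gas phase. The series closes with a reaction energy of 23.9 kcal/mol in electronic energy between the separate, relaxed molecules of the two sides at ωB97X-D/6-311+G(d,p)//B3LYP-D3(BJ)/def2-SVP in the gas phase.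

Each barrier can now be set beside that of the optimisation level, in the same order. Going from B3LYP-D3(BJ)/def2-SVP to B3LYP/def2-SVP//B3LYP-D3(BJ)/def2-SVP, in electronic energy in the gas phase, moves the barrier, counted from the reactant at its lowest located minimum, by 0.9 kcal/mol, which counts as about the same. For the next level of the series, going from B3LYP-D3(BJ)/def2-SVP to M06-2X/def2-TZVP//B3LYP-D3(BJ)/def2-SVP, in electronic energy in the gas phase, raises the barrier, counted from the reactant at its lowest located minimum, by 1.8 kcal/mol. The final comparison concerns the closing level: going from B3LYP-D3(BJ)/def2-SVP to ωB97X-D/6-311+G(d,p)//B3LYP-D3(BJ)/def2-SVP, in electronic energy in the gas phase, raises the barrier, counted from the reactant at its lowest located minimum, by 6.1 kcal/mol.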